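Which groups sit on or next to the reacting atoms of `C/[CH:4]=[CH:9]/[CH2:8][SiH2:6]Cc1ccccc1>>C[C@@H:4]([CH:9]=[CH2:8])[SiH2:6]Cc1ccccc1`? Silicon, Si6, carries two hydrogens and a benzyl group, and its fourth bond goes to C8. C8 is a methylene carbon joined to C9. C9 bears one hydrogen and is double-bonded to C4, and C4 bears one hydrogen and a methyl group. The methyl group and C8 are drawn trans across that double bond.

As drawn, from left to right, this step is a 1,3-silyl shift of an allylsilane.

Where does silicon start, and where does it end up? Si6 starts on C8, at one end of the three-carbon unit C8, C9, C4, and ends up on C4, at the other end of that unit. The Si6-C8 bond breaks, and a new Si6-C4 bond forms.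

What happens between those two ends? C8-C9 rises to a double bond, and C9-C4 drops to a single bond.

What stays as drawn? The benzyl group takes part in none of these changes and stays on Si6, along with the two hydrogens on silicon. The methyl group stays on C4. Reactant and product are isomers.

What is new in the product, `[CH2:8]=[CH:9][C@H:4](C)[SiH2:6]Cc1ccccc1`? C8 is now a terminal methylene carbon, double-bonded to C9, and has no bond to silicon. C4 now bears four different groups: a hydrogen, the methyl group, the vinyl group made up of C9 and C8, and the silyl group on Si6. This makes C4 a stereocentre, drawn with one configuration.

Electronic energies in the gas phase, barriers from the reactant at its lowest located minimum; both levels on geometries from B3LYP-D3(BJ)/def2-SVP. Between B3LYP/def2-SVP and B3LYP-D3(BJ)/def2-SVP this step's barrier moves by -0.3 kcal/mol: from 53.7 kcal/mol to 53.4 kcal/mol. For that change the class's median is -1.6 kcal/mol over 138 steps computed alike; eight of ten lie between -2.6 kcal/mol and -0.4 kcal/mol; this step lies over the upper end of that span. What to allow for on a next step of this class computed alike: 1.2 kcal/mol around the barrier at B3LYP/def2-SVP with the class's median added, as in eight of ten or more of these steps. This step's own sum, 52.1 kcal/mol, misses its barrier at B3LYP-D3(BJ)/def2-SVP by 1.3 kcal/mol: more than the allowance; without the median added the miss is 0.3 kcal/mol; this step is itself among the 138 steps counted.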